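What do you see at the reacting atoms of `CC(=O)OCC1CC[C:1](=[O+:7][O-:8])[CH2:5]C1>>CC(=O)OC[C@@H]1CC[C:1]([O:7][OH:8])=[CH:5]C1`? The step drawn here, read from left to right, is a 1,4-shift of a hydrogen from the syn alkyl group of a carbonyl oxide to its end oxygen. Take the reactant. It is built on a six-membered carbon ring. What sits on C1? This ring carbon carries the carbonyl oxide: C1 is double-bonded to O7, O7 has a formal positive charge, and O8, the end oxygen, has a formal negative charge. Beside C1 stands C5, a ring methylene, and H5 is one of its two hydrogens. Where is the ester? An acetoxymethyl group stands on a ring carbon, and two ring atoms separate that carbon from C1 on either side. Now, what changes? H5 passes from C5 to O8: the H5-C5 bond breaks and the H5-O8 bond forms. C5-C1 rises to a double bond, and C1-O7 drops to a single bond. What do you have in the product? You have a ring alkene with C1 and C5 as its double-bonded carbons. C1 carries a hydroperoxide group through O7, the former H5 sits on O8, and neither oxygen has a formal charge. All barriers rest on electronic energies from B3LYP-D3(BJ)/def2-SVP; barriers are heights above the reactant at its lowest located minimum; every structure stays as optimised in the gas phase; a solvent model changes the energy alone. The barrier of this step is 15.3 kcal/mol in the gas phase, 16.8 kcal/mol in a conductor-like polarizable continuum model of toluene: the change of medium shifts the barrier by +1.5 kcal/mol. Across the 63 steps counted in this class, the median of the shifts is +1.0 kcal/mol, and +0.5 kcal/mol to +1.6 kcal/mol is the span of eight in ten; this step, itself not counted, lies within that span. Turning to a further step of this class, its barrier in the gas phase plus 1.0 kcal/mol stands for the one in the conductor-like model of toluene, the margin being 0.6 kcal/mol, the span's greatest distance from the median; the margin takes up the spread of the shift: how near a continuum model comes to a real solvent is another matter; at 0.6 kcal/mol the margin is over half of the median's 1.0 kcal/mol: the rule says which way the barrier shifts rather than how far. Carried out on this step, the rule gives 15.3 kcal/mol plus 1.0 kcal/mol, that is 16.3 kcal/mol, and the calculation in the conductor-like model of toluene has 16.8 kcal/mol, and that leaves 0.5 kcal/mol, inside the margin; with nothing added the gap would be 1.5 kcal/mol.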